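`Fc1ccc([C:7]#[N+:5][O-:2])cc1.C[C:6]#[C:4]C=O`

Two bonds have to be made, C7-C4 and O2-C6, and none has to be broken outright, in the reaction `Fc1ccc([C:7]#[N+:5][O-:2])cc1.C[C:6]#[C:4]C=O>>C[c:6]1[o:2][n:5][c:7](-c2ccc(F)cc2)[c:4]1C=O`. The step drawn here, read from left to right, is a 1,3-dipolar cycloaddition of a nitrile oxide to an alkyne. The nitrile oxide `[O-:2][N+:5]#[C:7]c1ccc(F)cc1` is a benzene ring that carries a fluorine atom on one carbon and, on the carbon para to it, the chain of C7, N5 and O2. C7 is joined to N5 by a triple bond, N5 carries a formal positive charge, and O2, singly bonded to N5, carries a formal negative charge. C7 has the benzene ring as its one substituent. The fluorine atom stands on that ring and takes no part in the bonds that change. The alkyne `C[C:6]#[C:4]C=O` is an unbranched chain of four carbons, with C4 and C6 joined by a triple bond. Neither of these two carbons bears a hydrogen: C6 carries a methyl group and C4 carries a formyl group. The formyl group is drawn the same on both sides of the reaction. The new bonds pair the ends of the two molecules: C7-C4 joins the carbon end of the nitrile oxide to the alkyne carbon with the formyl group, and O2-C6 joins the oxygen end to the alkyne carbon with the methyl group. The product `C[c:6]1[o:2][n:5][c:7](-c2ccc(F)cc2)[c:4]1C=O` holds a new five-membered ring, running C6, O2, N5, C7, C4 and back to C6, and the formal charges on N5 and O2 are gone. C7-N5 and C4-C6, drawn as triple bonds in the reactants, are now bonds of that ring, which keeps the methyl group, the fluorinated benzene ring and the formyl group as its substituents. Electronic energies in the gas phase, barriers from the separated molecules; both levels on geometries from B3LYP-D3(BJ)/def2-SVP. This step's barrier reads 7.4 kcal/mol at B3LYP-D3(BJ)/def2-SVP and 10.9 kcal/mol at ωB97M-V/def2-TZVP, a move by +3.5 kcal/mol. That move has a median of +4.4 kcal/mol in its class (111 steps computed alike) and runs from +3.4 kcal/mol to +6.1 kcal/mol in eight of ten: this step lies inside that span. For a next step of this class computed alike: add the class's median to the barrier at B3LYP-D3(BJ)/def2-SVP and allow for 1.7 kcal/mol: in eight of ten or more of these steps the sum lay that near the barrier at ωB97M-V/def2-TZVP. For this step the sum is 11.8 kcal/mol and the barrier at ωB97M-V/def2-TZVP 10.9 kcal/mol: 0.9 kcal/mol apart, within the allowance; with nothing added the two barriers lie 3.5 kcal/mol apart; this step is itself among the 111 steps counted.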